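How high is the barrier of the step `Fc1ccc([N:5]=[N+:3]=[N-:9])cc1.CCO[C:1]#[CH:8]>>CCO[c:1]1[n:5](-c2ccc(F)cc2)[n:3][n:9][cH:8]1` at each of three levels of theory, and what does going from one level to another do to it?

Two bonds have to be made, N5-C1 and N9-C8. N5 is the azide nitrogen that carries the fluorophenyl ring, and N9 is the terminal nitrogen of the azide. C1 is the alkyne carbon that carries the ethoxy group, and C8 is the alkyne carbon that carries hydrogen. No bond is drawn as breaking outright: N5-N3 and N3-N9 are the double bonds of the azide on the left and ring bonds on the right, and C1-C8 is a triple bond on the left and a ring bond on the right. The product holds a five-membered ring of N5, N3, N9, C8 and C1.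

The step drawn here, read from left to right, is a 1,3-dipolar cycloaddition of an azide to an alkyne.

At the saddle point the reacting atoms form a ring of five atoms. That saddle point and the minima on both sides were optimised at B3LYP-D3(BJ)/def2-SVP. The other two levels, ωB97M-V/def2-TZVP and ωB97X-D/def2-TZVP, are single points on those geometries. Two things are open. What does each single-point level do to the barrier found at the geometry's own level? And how high does the barrier stand at each of the three levels?

To fix the convention, unless the sentence names something else, read every energy as electronic energy at B3LYP-D3(BJ)/def2-SVP in the gas phase and every barrier as measured from the separated molecules.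

The shifts come now, one level at a time. Going from B3LYP-D3(BJ)/def2-SVP to ωB97M-V/def2-TZVP//B3LYP-D3(BJ)/def2-SVP, in electronic energy in the gas phase, raises the barrier, counted from the separated molecules, by 5.9 kcal/mol. The other single-point level is next in line. Going from B3LYP-D3(BJ)/def2-SVP to ωB97X-D/def2-TZVP//B3LYP-D3(BJ)/def2-SVP, in electronic energy in the gas phase, raises the barrier, counted from the separated molecules, by 8.3 kcal/mol.

Now the barriers themselves, in the same order of levels. The geometry's own level gives the step a 12.6 kcal/mol barrier at B3LYP-D3(BJ)/def2-SVP in the gas phase, in electronic energy, above the separated molecules. The next level puts the step at an 18.5 kcal/mol barrier at ωB97M-V/def2-TZVP//B3LYP-D3(BJ)/def2-SVP in the gas phase, in electronic energy, above the separated molecules. The series closes with a 20.9 kcal/mol barrier at ωB97X-D/def2-TZVP//B3LYP-D3(BJ)/def2-SVP in the gas phase, in electronic energy, above the separated molecules.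

A last question concerns the two ends of the step: what energy separates the reactants from the product at these same levels? The geometry's own level gives a reaction energy of -77.1 kcal/mol at B3LYP-D3(BJ)/def2-SVP in the gas phase, in electronic energy, between the separate, relaxed molecules of the two sides. The next level in the series has a reaction energy of -78.1 kcal/mol at ωB97M-V/def2-TZVP//B3LYP-D3(BJ)/def2-SVP in the gas phase, in electronic energy, between the separate, relaxed molecules of the two sides. The series ends with a reaction energy of -76.3 kcal/mol at ωB97X-D/def2-TZVP//B3LYP-D3(BJ)/def2-SVP in the gas phase, in electronic energy, between the separate, relaxed molecules of the two sides.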